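The ring of atoms in which the bonds change is where I start with `CC[N+:5](=[CH2:4])[O-:7].C[C:9]#[C:1]CC#N>>CC[N:5]1[CH2:4][C:9](C)=[C:1](CC#N)[O:7]1`: at the saddle point it holds five atoms, C4, N5, O7, C1 and C9. As drawn, from left to right, this step is a 1,3-dipolar cycloaddition of a nitrone to an alkyne. On the left, N5 carries the ethyl group and a positive charge, is double-bonded to the methylene carbon C4, and holds O7, which carries the negative charge. In the other partner, C9 bears a methyl group, C1 bears a methylene group with the cyano group on it, and a triple bond joins them. Two bonds form, C4-C9 and O7-C1. C4-N5 drops to a single bond. C9-C1 is drawn triple on the left and double on the right. The product is drawn without charges, with N5, C4, C9, C1 and O7 closed into one ring.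

How high is the barrier for this step? How far does that number differ from one level to the next? The saddle point and the minima on both sides were optimised at B3LYP-D3(BJ)/def2-SVP, and every other level is a single point on those geometries. Unless something else is named, barriers are counted from the separated molecules and given in electronic energy, in the gas phase, at B3LYP-D3(BJ)/def2-SVP.

The calculation places this step at a barrier of 7.5 kcal/mol at B3LYP-D3(BJ)/def2-SVP in the gas phase, in electronic energy, above the separated molecules. A change of basis set alone gives a barrier of 12.5 kcal/mol at B3LYP-D3(BJ)/def2-TZVP//B3LYP-D3(BJ)/def2-SVP in the gas phase, in electronic energy, above the separated molecules. Next in the list stands a barrier of 9.3 kcal/mol at M06-2X/6-31G(d)//B3LYP-D3(BJ)/def2-SVP in the gas phase, in electronic energy, above the separated molecules. Then comes a barrier of 12.7 kcal/mol at ωB97M-V/def2-TZVP//B3LYP-D3(BJ)/def2-SVP in the gas phase, in electronic energy, above the separated molecules. Two single points remain, under one functional name with two basis sets: the first shows a barrier of 13.2 kcal/mol at ωB97X-D/6-311+G(d,p)//B3LYP-D3(BJ)/def2-SVP in the gas phase, in electronic energy, above the separated molecules, and the second shows a barrier of 14.9 kcal/mol at ωB97X-D/def2-TZVP//B3LYP-D3(BJ)/def2-SVP in the gas phase, in electronic energy, above the separated molecules.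

Now the reaction energies, in the same order. The step from the two partners to the ring shows a -50.2 kcal/mol reaction energy at B3LYP-D3(BJ)/def2-SVP in the gas phase, in electronic energy, between the separate, relaxed molecules of the two sides. The change of basis set alone gives a -43.0 kcal/mol reaction energy at B3LYP-D3(BJ)/def2-TZVP//B3LYP-D3(BJ)/def2-SVP in the gas phase, in electronic energy, between the separate, relaxed molecules of the two sides. Next stands a -56.3 kcal/mol reaction energy at M06-2X/6-31G(d)//B3LYP-D3(BJ)/def2-SVP in the gas phase, in electronic energy, between the separate, relaxed molecules of the two sides. Then comes a -51.4 kcal/mol reaction energy at ωB97M-V/def2-TZVP//B3LYP-D3(BJ)/def2-SVP in the gas phase, in electronic energy, between the separate, relaxed molecules of the two sides. The remaining two are a -49.4 kcal/mol reaction energy at ωB97X-D/6-311+G(d,p)//B3LYP-D3(BJ)/def2-SVP in the gas phase, in electronic energy, between the separate, relaxed molecules of the two sides and a -48.8 kcal/mol reaction energy at ωB97X-D/def2-TZVP//B3LYP-D3(BJ)/def2-SVP in the gas phase, in electronic energy, between the separate, relaxed molecules of the two sides.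

What separates each single point from the geometry's own level, for the barrier? Taking the change of basis set alone, in electronic energy in the gas phase, the change from B3LYP-D3(BJ)/def2-SVP to B3LYP-D3(BJ)/def2-TZVP//B3LYP-D3(BJ)/def2-SVP raises the barrier, counted from the separated molecules, by 5.0 kcal/mol. For the next name on the list, in electronic energy in the gas phase, the change from B3LYP-D3(BJ)/def2-SVP to M06-2X/6-31G(d)//B3LYP-D3(BJ)/def2-SVP raises the barrier, counted from the separated molecules, by 1.8 kcal/mol. Then, in electronic energy in the gas phase, the change from B3LYP-D3(BJ)/def2-SVP to ωB97M-V/def2-TZVP//B3LYP-D3(BJ)/def2-SVP raises the barrier, counted from the separated molecules, by 5.2 kcal/mol. Of the remaining pair, the one with the split basis comes next: in electronic energy in the gas phase, the change from B3LYP-D3(BJ)/def2-SVP to ωB97X-D/6-311+G(d,p)//B3LYP-D3(BJ)/def2-SVP raises the barrier, counted from the separated molecules, by 5.7 kcal/mol. At the end of the list, in electronic energy in the gas phase, the change from B3LYP-D3(BJ)/def2-SVP to ωB97X-D/def2-TZVP//B3LYP-D3(BJ)/def2-SVP raises the barrier, counted from the separated molecules, by 7.4 kcal/mol.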